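`C/[N+:4]([CH2-:3])=[CH:6]/[C:9](C)=O.O=[N+]([O-])[CH:7]=[CH2:5]>>C[N:4]1[CH2:3][CH2:5][C@@H:7]([N+](=O)[O-])[C@H:6]1[C:9](C)=O`

`C/[N+:4]([CH2-:3])=[CH:6]/[C:9](C)=O.C[Se][CH:7]=[CH2:5]>>C[Se][C@H:7]1[C@@H:6]([C:9](C)=O)[N:4](C)[CH2:3][CH2:5]1`

One class holds both reactions shown: taken from left to right as drawn, either one is a 1,3-dipolar cycloaddition of an azomethine ylide to an alkene.

The single change between the two reactions is one group: a nitro group in the nitro member, a methylseleno group in the methylseleno member. The left-hand side of each holds two molecules. One is the ylide, in which the negatively charged methylene carbon C3 is bonded to the positively charged nitrogen N4, and N4 is doubly bonded to C6, a carbon bearing an acetyl group. The other is the alkene, with an unsubstituted end at C5 and the changed group on C7. The right-hand side of each holds one molecule, built around a saturated ring of five atoms with one nitrogen among them. The ring runs from N4 through C3, C5, C7 and C6 and closes back on N4. Two bonds are new on the right: C6-C7 and C3-C5. C7-C5 drops to a single bond. The carbon-nitrogen double bond of the ylide is gone, with a single bond in its place, and N4 and C3 carry no formal charge. The changed group stands directly on an atom whose bonds change: on the left on the alkene carbon C7, on the right on the same carbon, now a ring member bonded to C6 and C5.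

At neither level is a structure relaxed again: reactants and products stand as optimised at B3LYP-D3(BJ)/def2-SVP; the four reaction energies are electronic energies, computed for the gas phase; two reaction energies within 1.0 kcal/mol of each other are too close to call; otherwise the more negative one is named as the lower; either member's reaction energy is a difference between the separate, relaxed molecules of the two sides: right-hand side less left-hand side.

For the reaction energy at B3LYP-D3(BJ)/def2-SVP the calculation returns -53.0 kcal/mol for the nitro member and -51.4 kcal/mol for the methylseleno member: a difference of 1.6 kcal/mol, and the nitro member lies lower.

The reaction energies at B3LYP-D3(BJ)/def2-TZVP are -44.5 kcal/mol (the nitro member) and -43.5 kcal/mol (the methylseleno member): a difference of 1.0 kcal/mol, too close to call.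

Run the methylseleno member's reaction forwards and the nitro member's backwards, on paper: the energy of that exchange is the methylseleno member's reaction energy less the nitro member's.

The shifts from B3LYP-D3(BJ)/def2-SVP to B3LYP-D3(BJ)/def2-TZVP are +8.5 kcal/mol (the nitro member) and +7.9 kcal/mol (the methylseleno member); with its sign, the difference is +1.6 kcal/mol before and +1.0 kcal/mol after the change, 0.6 kcal/mol apart.

The count for this class covers 603 pairs built from 487 reactions: the median shift of a reaction energy is 6.9 kcal/mol in size, the median change of a difference 0.5 kcal/mol; eight in ten differences change by 1.1 kcal/mol or less; a lower member can be named at B3LYP-D3(BJ)/def2-SVP in 488 pairs: at B3LYP-D3(BJ)/def2-TZVP the same member is lower in 441, the other in none, and the call is too close in 47; this pair was itself counted for the class.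

In the case of one more pair from this class, the difference at B3LYP-D3(BJ)/def2-TZVP can be put equal to the one at B3LYP-D3(BJ)/def2-SVP, a rule that is off by 1.1 kcal/mol or less eight times out of ten; the ranking is kept in 441 of 488 ranked pairs; for a single reaction energy the median shift is 6.9 kcal/mol: at least twice a difference's 0.5 kcal/mol; whether either level is right in itself, these counts do not say.

The rule, applied to this pair, misses by 0.6 kcal/mol, within the 1.1 kcal/mol allowed; at B3LYP-D3(BJ)/def2-SVP the lower reaction energy belongs to the nitro member; at B3LYP-D3(BJ)/def2-TZVP the call is too close.

How often such an estimate holds was counted on some computed cases of the class; for further cases it may hold less often.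

On the same geometries the more reliable ωB97M-V/def2-TZVP gives reaction energies of -58.1 kcal/mol for the nitro member and -56.4 kcal/mol for the methylseleno member.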